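`CC(C)O[C@@H:3]1[C:1](C)=[CH:9][C:8]1=O`

Start with what hangs on the ring. You have a cyclobutenone here: four ring carbons, one of them a ketone carbon. C3 carries a hydrogen and an isopropoxy group, joined through its oxygen. C1, its neighbour, carries a methyl group. C9 carries one hydrogen, and C8 is the carbonyl carbon, with no hydrogen at all. So the oxygen substituent and the carbonyl group stand on adjacent ring atoms, C3 and C8, and the methyl group stands on the other neighbour of C3.

Here is the step as drawn: `CC(C)O[C@@H:3]1[C:1](C)=[CH:9][C:8]1=O>>CC(C)O/[CH:3]=[C:1](\C)[CH:9]=[C:8]=O`

What do you see on the right-hand side? The ring is gone. An open chain stands in its place, with a ketene at one end and the isopropoxy group on a carbon-carbon double bond at the other. Which bond has to go? Walk round the ring: C3 to C1, C1 to C9, C9 to C8, and C8 back to C3. In the product C3 and C8 share no bond, so C8-C3 breaks. That is the single bond between the ring carbon with the oxygen on it and the carbonyl carbon.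

How many bonds form? None. No atom leaves either, and no second molecule takes part: one reactant, one product.

What happens to the other three ring bonds? Each of them changes its order. C8-C9 rises to a double bond, and C8 ends up with two double bonds, one to oxygen and one to C9. C1-C3 rises to a double bond, so the stereocentre at C3 is gone. C9-C1 drops to a single bond, and C1 now links the new double bond at C3 to the ketene. And the geometry of that new double bond? As drawn, the isopropoxy group and the methyl group stand on the same side of C1-C3.

What does it cost to open this ring?

Each number in a solvent rests on single points at the gas-phase geometries, in electronic energy at B3LYP-D3(BJ)/def2-SVP, and is set against the gas phase; the barrier is counted from the minimum at the reactant end of the path; up to 0.5 kcal/mol counts as about the same. For this ring opening the calculation finds a barrier of 21.6 kcal/mol in the gas phase. With the conductor-like model, acetonitrile raises the barrier by 1.3 kcal/mol; toluene raises it by 0.7 kcal/mol. With SMD, acetonitrile raises the barrier by 1.6 kcal/mol; toluene raises it by 1.1 kcal/mol. Which of the two continuum models is used, the conductor-like one or SMD, moves the barrier by no more than 0.5 kcal/mol for either solvent. By charge is meant the IAO charge. The labelled atoms are the four ring carbons as drawn, C1, C3, C8 and C9: at them C8-C3 breaks, C8-C9 rises to a double bond, C1-C3 rises to a double bond, and C9-C1 drops to a single bond. At the transition state the labelled atoms bear about as much charge, signs aside, as at the reactant end of the path. Of every 100 steps computed alike whose labelled atoms bear about as much charge, signs aside, at the transition state, acetonitrile in the conductor-like model lowers the barrier in 48, leaves it about the same in 35 and raises it in 17: this step is one of the 17 with the higher barrier; in SMD acetonitrile raises this step's barrier.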